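`C[C:6]1=[C:3](Cl)[CH2:1][N:5]=[N:8][CH2:4]1`

Notes to self, ring with a nitrogen pair. Two methylene carbons, C1 and C4, each hold one nitrogen of the N5-N8 double bond. Next to C1 sits C3, which carries the chlorine; next to C4 sits C6, which carries the methyl group. C3 and C6 are joined by the ring's carbon-carbon double bond. The ring as drawn has six atoms.

The step as drawn: `C[C:6]1=[C:3](Cl)[CH2:1][N:5]=[N:8][CH2:4]1>>C[C:6]([C:3](Cl)=[CH2:1])=[CH2:4].[N:5]#[N:8]`.

As drawn, from left to right, this step is a retro-Diels-Alder loss of dinitrogen from a 3,6-dihydropyridazine to a diene.

Reading the two sides against each other: C1-N5 and C4-N8 break. C1-C3 rises to a double bond, and so does C4-C6. C3-C6 drops to a single bond, and N5-N8 rises to a triple bond. The chlorine stays on C3 of the diene, the methyl group stays on C6, and dinitrogen leaves as a separate molecule.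

The saddle point and the minima on both sides were optimised at B3LYP-D3(BJ)/def2-SVP. Every other level here is a single point on those geometries. Open questions for later me: what does going to each other level do to the barrier? How high is the barrier at each level? And what is the reaction energy at each one?

Barriers are counted from the reactant at its lowest located minimum; unless something else is named they are given in electronic energy, in the gas phase, at B3LYP-D3(BJ)/def2-SVP.

Shifts come now, one level at a time.

In electronic energy in the gas phase, the change from B3LYP-D3(BJ)/def2-SVP to M06-2X/6-311+G(d,p)//B3LYP-D3(BJ)/def2-SVP raises the barrier, counted from the reactant at its lowest located minimum, by 1.5 kcal/mol.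

The second basis set comes next.

In electronic energy in the gas phase, the change from B3LYP-D3(BJ)/def2-SVP to M06-2X/def2-TZVP//B3LYP-D3(BJ)/def2-SVP raises the barrier, counted from the reactant at its lowest located minimum, by 1.7 kcal/mol.

Now a different functional, on the geometry's own basis set.

In electronic energy in the gas phase, the change from B3LYP-D3(BJ)/def2-SVP to PBE0-D3(BJ)/def2-SVP//B3LYP-D3(BJ)/def2-SVP raises the barrier, counted from the reactant at its lowest located minimum, by 4.3 kcal/mol.

One more functional remains, on a larger-named basis of the kind already met.

In electronic energy in the gas phase, the change from B3LYP-D3(BJ)/def2-SVP to ωB97M-V/def2-TZVP//B3LYP-D3(BJ)/def2-SVP raises the barrier, counted from the reactant at its lowest located minimum, by 2.6 kcal/mol.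

Now the barriers themselves, in the same order of levels.

On the geometries optimised at B3LYP-D3(BJ)/def2-SVP, the saddle point's and those of the minima on both sides, the barrier in electronic energy above the reactant at its lowest located minimum in the gas phase comes to 11.5 kcal/mol at B3LYP-D3(BJ)/def2-SVP, 13.0 kcal/mol at M06-2X/6-311+G(d,p), 13.2 kcal/mol at M06-2X/def2-TZVP, 15.7 kcal/mol at PBE0-D3(BJ)/def2-SVP and 14.1 kcal/mol at ωB97M-V/def2-TZVP.

The reaction energies get their own paragraph, in that same order again. The calculation gives a reaction energy of -30.0 kcal/mol in electronic energy between the separate, relaxed molecules of the two sides at B3LYP-D3(BJ)/def2-SVP in the gas phase. Next comes a reaction energy of -35.5 kcal/mol in electronic energy between the separate, relaxed molecules of the two sides at M06-2X/6-311+G(d,p)//B3LYP-D3(BJ)/def2-SVP in the gas phase. Then comes a reaction energy of -36.7 kcal/mol in electronic energy between the separate, relaxed molecules of the two sides at M06-2X/def2-TZVP//B3LYP-D3(BJ)/def2-SVP in the gas phase. The calculation also has a reaction energy of -21.8 kcal/mol in electronic energy between the separate, relaxed molecules of the two sides at PBE0-D3(BJ)/def2-SVP//B3LYP-D3(BJ)/def2-SVP in the gas phase. The series ends with a reaction energy of -35.7 kcal/mol in electronic energy between the separate, relaxed molecules of the two sides at ωB97M-V/def2-TZVP//B3LYP-D3(BJ)/def2-SVP in the gas phase.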